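Which groups sit on or next to the reacting atoms in `F[C:2]F.O=C1CCC[CH:6]=[C:5]1Cl>>O=C1CCC[C@@H:6]2[C:2](F)(F)[C@:5]12Cl`? Two fluorine atoms sit on C2, a chlorine atom sits on C5, the ketone carbon stands next to C5, and C6 bears one hydrogen.

As drawn, from left to right, this step is an addition of a singlet carbene to an alkene (cyclopropanation).

What is each molecule on the two sides? The left side holds two molecules. One is difluorocarbene, a single carbon, C2, with its two fluorine atoms. The other is a chlorinated cyclic enone, a ketone whose ring has six members and one carbon-carbon double bond, C6-C5. The right side holds one molecule, a bicyclic ketone in which a three-membered ring is fused to a six-membered ring.

Which bonds are new, and which are gone? Two bonds form, C2-C6 and C2-C5, and the atoms C2, C5 and C6 make up the new ring. No bond is lost outright: C6-C5 drops to a single bond.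

What does this do to the reacting atoms as drawn? C2 has two neighbours in the carbene and four in the product. C5 and C6 each have three neighbours in the enone and four in the product, and both are drawn as stereocentres on the product side.

The level is B3LYP-D3(BJ)/def2-SVP in the gas phase, for geometries and harmonic frequencies too; for both reaction energies the reactant side's energy is taken off the product side's: a difference between the separate, relaxed molecules of the two sides; in this class two molecules become one; each species counts as an ideal gas at 1 atm, 298.15 K. This step's reaction energy is -46.6 kcal/mol in electronic energy and -30.0 kcal/mol in free energy: a correction of +16.6 kcal/mol. The entropy term alone comes to +13.7 kcal/mol: the product is one molecule where two moved and turned freely, and that motion is now vibration; the remaining +2.9 kcal/mol of the correction comes from zero-point energy and thermal enthalpy. Class aside, over 22,021 computed steps in which two molecules become one, none larger than 28 non-hydrogen atoms, the corrections centre on a median of +18.1 kcal/mol, with four in five between +16.1 kcal/mol and +19.7 kcal/mol; where no class is known, add 18.1 kcal/mol to the electronic reaction energy and keep a margin of 2.0 kcal/mol. That margin comes from the classes counted, most of them cycloadditions, and does not hold for every class: many steps that join two molecules add only about 15 kcal/mol. Counting this class alone, 134 steps give a median correction of +16.7 kcal/mol, four in five between +16.1 kcal/mol and +17.2 kcal/mol; this step lies inside that range. For a further step of the class: add 16.7 kcal/mol to its electronic reaction energy to obtain the one in free energy; margin 0.6 kcal/mol, as far as that range reaches from the median; neither margin says how accurate a reaction energy is at this level: each measures the spread of the correction. This step by the coarser rule: -28.5 kcal/mol, against -30.0 kcal/mol from the calculation, a gap of 1.5 kcal/mol, inside that rule's margin of 2.0 kcal/mol. The class's rule yields -46.6 kcal/mol plus 16.7 kcal/mol, that is -29.9 kcal/mol, and leaves 0.1 kcal/mol to the computed -30.0 kcal/mol: inside the class's margin of 0.6 kcal/mol; on this step the class's rule is the closer of the two.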